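`CS/[CH:6]=[CH:9]/[CH:2]=[CH2:4].NC(=O)[CH:8]=[CH2:3]`

Two bonds have to be made: C4-C8 forms and C6-C3 forms. Nothing is broken outright. In the same step C4-C2, C9-C6 and C8-C3 each drop to a single bond, while C2-C9 rises to a double bond.

Which molecules bring these atoms? The diene `[CH2:4]=[CH:2]/[CH:9]=[CH:6]/SC` carries C6, C9, C2 and C4 in a row, with the methylthio group on C6. The alkene `[CH2:3]=[CH:8]C(N)=O` carries C8 and C3, with the amide group on C8. Written with labels, the step is `CS/[CH:6]=[CH:9]/[CH:2]=[CH2:4].NC(=O)[CH:8]=[CH2:3]>>CS[C@@H:6]1[CH:9]=[CH:2][CH2:4][C@H:8](C(N)=O)[CH2:3]1`. The product `CS[C@@H]1C=CC[C@H](C(N)=O)C1` holds a ring of six carbon atoms.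

What does the saddle point look like? There the reacting atoms form a ring of six atoms, the diene is s-cis, and the approach is endo. The saddle point and the minima on both sides were optimised at B3LYP-D3(BJ)/def2-SVP in the gas phase, and every other level is a single point on those structures.

How high is the barrier at each of the levels, and what reaction energy goes with it? A convention comes ahead of the energies: unless something else is named, an energy here is an electronic energy at B3LYP-D3(BJ)/def2-SVP in the gas phase, and a barrier is counted from the separated molecules.

For the barrier, keeping the structures of the saddle point and of the minima on both sides as B3LYP-D3(BJ)/def2-SVP gave them, the barrier in electronic energy above the separated molecules in the gas phase is 11.0 kcal/mol at B3LYP-D3(BJ)/def2-SVP, 11.0 kcal/mol at B3LYP-D3(BJ)/6-31G(d), 9.0 kcal/mol at PBE0-D3(BJ)/def2-SVP and 17.2 kcal/mol at ωB97X-D/6-311+G(d,p).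

What of the reaction energy? The geometry's own level yields a reaction energy in electronic energy between the separate, relaxed molecules of the two sides at B3LYP-D3(BJ)/def2-SVP in the gas phase that comes to -44.4 kcal/mol. With the other basis set the calculation has a reaction energy in electronic energy between the separate, relaxed molecules of the two sides at B3LYP-D3(BJ)/6-31G(d)//B3LYP-D3(BJ)/def2-SVP in the gas phase that comes to -44.9 kcal/mol. Next stands a reaction energy in electronic energy between the separate, relaxed molecules of the two sides at PBE0-D3(BJ)/def2-SVP//B3LYP-D3(BJ)/def2-SVP in the gas phase that comes to -54.5 kcal/mol. The remaining level returns a reaction energy in electronic energy between the separate, relaxed molecules of the two sides at ωB97X-D/6-311+G(d,p)//B3LYP-D3(BJ)/def2-SVP in the gas phase that comes to -47.4 kcal/mol.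

How does each barrier stand against that of the geometry's own level? Taking the levels in the same order, set against B3LYP-D3(BJ)/def2-SVP, B3LYP-D3(BJ)/6-31G(d)//B3LYP-D3(BJ)/def2-SVP moves the barrier, counted from the separated molecules, by 0.0 kcal/mol, which counts as about the same, both in electronic energy in the gas phase.

Set against B3LYP-D3(BJ)/def2-SVP, PBE0-D3(BJ)/def2-SVP//B3LYP-D3(BJ)/def2-SVP lowers the barrier, counted from the separated molecules, by 2.0 kcal/mol, both in electronic energy in the gas phase.

Set against B3LYP-D3(BJ)/def2-SVP, ωB97X-D/6-311+G(d,p)//B3LYP-D3(BJ)/def2-SVP raises the barrier, counted from the separated molecules, by 6.2 kcal/mol, both in electronic energy in the gas phase.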